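Which groups sit on the reacting atoms? Take the labelled alkene first, `CS(=O)(=O)[C:5](C)=[CH2:9]`. Its double bond joins C5 and C9. C5 bears a methyl group and a methylsulfonyl group, and C9 is a bare methylene end with two hydrogens. The sulfur of the sulfonyl group is bonded straight to C5, and it carries two oxygens and a methyl group of its own. The azide partner, here `C[N:1]=[N+:2]=[N-:6]`, is a chain of three nitrogens. N1 carries the substituent, a methyl group in this member. N2 is the central nitrogen with the formal positive charge, and N6 is the terminal nitrogen with the formal negative charge.

Which bonds must change? The reaction as drawn is `C[N:1]=[N+:2]=[N-:6].CS(=O)(=O)[C:5](C)=[CH2:9]>>CS(=O)(=O)[C@:5]1(C)[N:6]=[N:2][N:1](C)[CH2:9]1`. The new bond N1-C9 joins the substituted nitrogen to the methylene end. The new bond N6-C5 joins the terminal nitrogen to the carbon that bears the sulfonyl group. Two bonds form, both in the same step. C9-C5 drops to a single bond, and N1-N2 drops to a single bond. The product `C[N:1]1[CH2:9][C@:5](C)(S(C)(=O)=O)[N:6]=[N:2]1` holds a five-membered ring made of N1, N2, N6, C5 and C9, with a double bond drawn between N2 and N6. At the transition state the reacting atoms form a ring of five atoms in each of the four members.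

What differs from member to member? Only the group on N1. The alkene stays the same throughout. Beside the methyl member stand the vinyl member `C=C[N:1]=[N+:2]=[N-:6]`, the ethyl member `CC[N:1]=[N+:2]=[N-:6]` and the methoxymethyl member `COC[N:1]=[N+:2]=[N-:6]`. In each of them the atom bonded to N1 is a carbon, and the variation begins right at that carbon. The drawings give three kinds of group. Methyl and ethyl are plain alkyl groups, and ethyl adds a second carbon to the chain. Methoxymethyl has a methylene on N1 with an oxygen on that methylene. In vinyl the carbon on N1 is itself part of a carbon-carbon double bond.

How might each group shift the barrier? From the structures alone, the barrier should depend on how the group changes the electron richness of the azide and on what it costs to bend the azide. The forecaster reasoned that the sulfonyl group would leave the alkene electron-poor, and that a plain alkyl group on N1 would push density into the azide and lower the barrier. It reasoned that ethyl would be the better donor of the two alkyl groups, and that its extra carbon would add little cost. The forecaster argued that the oxygen of methoxymethyl would pull density from the azide, and that this barrier would stand above those of the alkyl members. The forecaster reasoned that vinyl would lose part of its conjugation with the azide on bending, and that N6 would have less density for bonding to C5. The forecaster judged that the barriers would rise in the order ethyl, methyl, methoxymethyl, vinyl.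

How high are the barriers, then? For all that comes next, unless the sentence names something else, read every energy as electronic energy at ωB97M-V/def2-TZVP on geometries from B3LYP-D3(BJ)/def2-SVP in the gas phase and every barrier as measured from the separated molecules. The blind forecast that the barriers would rise in the order the ethyl member, the methyl member, the methoxymethyl member and the vinyl member holds as far as the calculation tells them apart: in rising order of the barrier in electronic energy above the separated molecules at ωB97M-V/def2-TZVP//B3LYP-D3(BJ)/def2-SVP in the gas phase: the ethyl member, 15.4 kcal/mol, and the methoxymethyl member, 16.2 kcal/mol, and the methyl member, 16.2 kcal/mol, about the same; the vinyl member, 19.0 kcal/mol. The series covers a range of 3.6 kcal/mol between the lowest and the highest value of the barrier in electronic energy above the separated molecules at ωB97M-V/def2-TZVP//B3LYP-D3(BJ)/def2-SVP in the gas phase in the series. A second spread comes from the functional of the geometries, a range of 3.9 kcal/mol between the lowest and the highest value of the barrier in electronic energy above the separated molecules at B3LYP-D3(BJ)/def2-SVP in the gas phase in the series.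

Does the energy between the two sides of the reaction vary too? The next quantity is the reaction energy. Ring closure comes with a reaction energy for the ethyl member of -33.3 kcal/mol in electronic energy between the separate, relaxed molecules of the two sides at ωB97M-V/def2-TZVP//B3LYP-D3(BJ)/def2-SVP in the gas phase. Beside it stands a reaction energy for the methyl member of -33.2 kcal/mol in electronic energy between the separate, relaxed molecules of the two sides at ωB97M-V/def2-TZVP//B3LYP-D3(BJ)/def2-SVP in the gas phase. The calculation then places a reaction energy for the methoxymethyl member of -34.1 kcal/mol in electronic energy between the separate, relaxed molecules of the two sides at ωB97M-V/def2-TZVP//B3LYP-D3(BJ)/def2-SVP in the gas phase. Next to these comes a reaction energy for the vinyl member of -34.7 kcal/mol in electronic energy between the separate, relaxed molecules of the two sides at ωB97M-V/def2-TZVP//B3LYP-D3(BJ)/def2-SVP in the gas phase.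

How long are the two new bonds at the saddle point? N1-C9 at the transition state of the methyl member, 2.09 Å, is shorter than N6-C5, 2.24 Å, and N1-C9 at the transition state of the ethyl member, 2.08 Å, is shorter than N6-C5, 2.24 Å. N1-C9 at the transition state of the methoxymethyl member, 2.10 Å, is shorter than N6-C5, 2.23 Å. N6-C5 at the transition state of the vinyl member, 2.22 Å, is longer than N1-C9, 2.13 Å.

Length is one measure of a forming bond, and bond order is another. The bond orders are of Wiberg's kind, in the IAO basis, at B3LYP-D3(BJ)/def2-SVP. N1-C9 and N6-C5 are about equally far along at the transition state of the vinyl member.

How far have the forming bonds come by the saddle point in each member? On average the two forming bonds stand at 34% of their change in bond order at the transition state of the methyl member, and on average the two forming bonds stand at 34% of their change in bond order at the transition state of the ethyl member. On average the two forming bonds stand at 34% of their change in bond order at the transition state of the methoxymethyl member, and on average the two forming bonds stand at 33% of their change in bond order at the transition state of the vinyl member.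

How evenly do the two bonds change? The calculation assigns a synchronicity of 0.90 at the transition state of the ethyl member, a synchronicity of 0.90 at the transition state of the methyl member and a synchronicity of 0.92 at the transition state of the methoxymethyl member. Beside them stands a synchronicity of 0.95 at the transition state of the vinyl member.

One question remains: where does the saddle point sit on the path between the separated molecules and the ring? The transition state is early in all four members.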